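`N#CC[S@:8]([S:9][CH3:2])=[O:6]`

Take the bonds H2-O6, H2-C2 and S9-S8 in `N#CC[S@:8]([S:9][CH3:2])=[O:6]>>[CH2:2]=[S:9].N#CC[S:8][OH:6]` and ask which are made and which are broken. As drawn, from left to right, this step is a syn elimination of a thiosulfinate over five centres, giving a thiocarbonyl compound and a sulfenic acid. What is the reactant? It is `[CH3:2][S:9][S@:8](=[O:6])CC#N`, with S8 at its centre: S8 carries O6 by a double bond, S9 by a single bond, and a methylene carbon that bears the cyano group. S9 carries C2, a methyl carbon, and H2 is one of its three hydrogens. Where does H2 go? H2 passes from C2 to O6: H2-O6 forms, H2-C2 breaks, and S9-S8 breaks. At the saddle point the reacting atoms form a ring of five atoms: H2, C2, S9, S8 and O6. C2-S9 rises to a double bond in `[CH2:2]=[S:9]`. S8-O6 drops to a single bond in `N#CC[S:8][OH:6]`, where O6 bears the former H2. The level is B3LYP-D3(BJ)/def2-SVP throughout, and the kind of energy is electronic; nothing was optimised in a solvent model: the gas-phase geometries are kept, and the energy in such a model is computed on them as they are; the zero of every barrier is the reactant at its lowest located minimum. For this step the calculation gives a barrier of 19.8 kcal/mol in a conductor-like polarizable continuum model of acetonitrile and of 19.4 kcal/mol in the SMD (solvation model based on density) continuum model of acetonitrile: a change of -0.4 kcal/mol. Among the steps counted for the class, 89 in all, the median of the shifts is -0.5 kcal/mol, and -0.7 kcal/mol to -0.3 kcal/mol is the span of eight in ten; this step is one of the counted; it lies within that span. When a further step of the class is taken up, take 0.5 kcal/mol off its barrier in the conductor-like model of acetonitrile to estimate the one in the SMD model of acetonitrile, plus or minus 0.2 kcal/mol (so far does the span reach from its median); the margin is as wide as the shift scatters in the class and says nothing of a model's accuracy. Taking this step as the case, 19.8 kcal/mol less 0.5 kcal/mol is 19.3 kcal/mol; computed in the SMD model of acetonitrile, the barrier is 19.4 kcal/mol, and that leaves 0.1 kcal/mol, inside the margin; the barrier in the conductor-like model of acetonitrile, left as it is, lies 0.4 kcal/mol from the value computed in the SMD model of acetonitrile. A basis as small as def2-SVP describes oxidised sulfur poorly. On the same geometries the more reliable ωB97M-V/def2-TZVP puts this step's gas-phase barrier 10.6 kcal/mol higher than B3LYP-D3(BJ)/def2-SVP does.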